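In `C#C[C@@H:1](C#N)[NH2:7]>>C#C[C-:1](C#N)[NH3+:7]`, the labelled carbon C1 bears an ethynyl group, a cyano group, the amino nitrogen N7 and the hydrogen H1. The bonds that change in this step: a hydrogen-nitrogen bond forms and a carbon-hydrogen bond breaks; the members of its class, steps that start from one molecule, drawn from two public data sets and recomputed here, share this pattern. The sorting looks at the changing bonds and at which of them share an atom, at nothing beyond in the molecule; the members hold up to 9 non-hydrogen atoms. The reactant is a single open-chain molecule with no formal charge, and C1 is its stereocentre, drawn with a defined configuration. The ethynyl group is joined to C1 through one of its triple-bonded carbons, and the cyano group through its carbon. N7 is a neutral amino nitrogen with two hydrogens of its own. C1 and N7 are directly bonded, so the two atoms that compete for H1 are neighbours in the chain. C1-H1 breaks and N7-H1 forms in the same step, with no second molecule drawn on either side. In the product, N7 bears three hydrogens and a formal positive charge, while C1 bears a formal negative charge and no hydrogen, and its drawing carries no stereo mark. The two formal charges stand on adjacent atoms, and the molecule as a whole is neutral. Measured from the minimum at the reactant end of the path, the two barriers share one level, B3LYP-D3(BJ)/def2-SVP in the gas phase, which also gave geometries and harmonic frequencies; in this class one molecule passes through the saddle point. Vibrations keep half a quantum each even at absolute zero: the zero-point energy; its change on the way to the saddle point goes into the barrier. The electronic barrier of this step, 60.1 kcal/mol, becomes 55.9 kcal/mol with zero-point energy: the correction amounts to -4.2 kcal/mol. Over 197 counted steps of the class: a median correction of -3.7 kcal/mol, -4.3 kcal/mol to -3.2 kcal/mol for four in five; this step's correction lies inside that range. On a further step of the class take 3.7 kcal/mol off the electronic barrier and keep a margin of 0.6 kcal/mol: that held in at least four of five counted steps. Checked on this step itself: 56.4 kcal/mol from the rule, 55.9 kcal/mol from the calculation, a distance of 0.5 kcal/mol, inside the margin.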